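Look with me at the groups on the reacting atoms in this drawing: `C1CC1[C:4]#[N+:5][O-:8].CC[C:7]#[C:3]C>>CC[c:7]1[o:8][n:5][c:4](C2CC2)[c:3]1C`. As drawn, from left to right, this step is a 1,3-dipolar cycloaddition of a nitrile oxide to an alkyne. What do you see on the left? One molecule, `[O-:8][N+:5]#[C:4]C1CC1`, carries a cyclopropyl group on C4, and its formal charges are plus on N5 and minus on O8. The other molecule, `C[C:3]#[C:7]CC`, is an unbranched chain of five carbons with its triple bond between C3 and C7. A methyl group sits on C3 and an ethyl group on C7. And on the right? One molecule stands there, `CC[c:7]1[o:8][n:5][c:4](C2CC2)[c:3]1C`, with a five-membered ring made of C3, C4, N5, O8 and C7. Which bonds are new? Two bonds form: C4-C3 joins the nitrile oxide's carbon to the alkyne carbon with the methyl group, and O8-C7 joins the nitrile oxide's oxygen to the alkyne carbon with the ethyl group. What is gone? As drawn, no bond between labelled atoms breaks, yet neither C4-N5 nor C3-C7 is a triple bond on the product side. The formal charges on N5 and O8 are gone as well. Throughout this class two molecules become one; geometries, harmonic frequencies and energies are all computed at B3LYP-D3(BJ)/def2-SVP in the gas phase; the two reaction energies told here are taken between the separate, relaxed molecules of the two sides, as the product side's energy less the reactant side's; each species counts as an ideal gas at 1 atm, 298.15 K. The correction of this step is +18.7 kcal/mol: its reaction energy is -80.2 kcal/mol in electronic energy and -61.5 kcal/mol in free energy. Two molecules end as one, so free motion has turned into vibration: the entropy term alone comes to +15.5 kcal/mol; the rest of the correction, +3.2 kcal/mol, is zero-point energy and thermal enthalpy. Across all classes, over 22,021 computed steps in which two molecules become one (none larger than 28 non-hydrogen atoms), the middle one of the corrections is +18.1 kcal/mol; four in five stay between +16.1 kcal/mol and +19.7 kcal/mol; a step of an unknown class can go by this: add 18.1 kcal/mol to its electronic reaction energy, give or take 2.0 kcal/mol. That count is mostly of cycloadditions, though, and a whole class of any kind can lie outside its margin, often at about 15 kcal/mol. Among 231 counted steps of this class the median correction is +18.6 kcal/mol; +17.1 kcal/mol to +20.4 kcal/mol holds four in five; this step's own correction lies inside that range. The reaction energy in free energy of a further step of this class is estimated by its electronic reaction energy plus 18.6 kcal/mol, the margin being 1.8 kcal/mol (how far that range reaches from its median); what the margin covers is the correction's spread, not the error of a reaction energy. Worked on this step, the rule by the count of molecules gives -62.1 kcal/mol; computed: -61.5 kcal/mol; 0.6 kcal/mol apart, inside the count's margin of 2.0 kcal/mol. The class's rule on this step: -80.2 kcal/mol plus 18.6 kcal/mol gives -61.6 kcal/mol, 0.1 kcal/mol from the computed -61.5 kcal/mol, inside the class's margin of 1.8 kcal/mol; of the two the class's rule lands nearer.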